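`N#CC[C:2]#[N+:5][S-:3].C/[CH:9]=[N:4]/c1ccc(Cl)cc1`

Both reactions start from the same imine, `C/[CH:9]=[N:4]/c1ccc(Cl)cc1`, in which C9 bears a methyl group and N4 the chlorophenyl ring. Both also use the same chain of three atoms in the partner, with C2 joined to N5 and N5 to S3; as drawn, N5 carries the positive formal charge and S3 the negative one. The cyanomethyl reaction is drawn as `N#CC[C:2]#[N+:5][S-:3].C/[CH:9]=[N:4]/c1ccc(Cl)cc1>>C[C@@H:9]1[S:3][N:5]=[C:2](CC#N)[N:4]1c1ccc(Cl)cc1`, and the hydrogen reaction as `[CH:2]#[N+:5][S-:3].C/[CH:9]=[N:4]/c1ccc(Cl)cc1>>C[C@@H:9]1[S:3][N:5]=[CH:2][N:4]1c1ccc(Cl)cc1`. The product in each case holds a five-membered ring. In each reaction C2-N4 forms and S3-C9 forms, while N4-C9 drops to a single bond and C2-N5 drops to a double bond.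

One group differs, and it stands on C2. The cyanomethyl member carries there a methylene carbon bearing a cyano group, where the hydrogen member carries hydrogen. C2 is itself a reacting atom: it gains the new bond to N4. What does this group do to the barrier? What happens to the bonds at the transition state, and where does each reaction end?

For the energies, what follows is electronic energy at ωB97M-V/def2-TZVP on geometries from B3LYP-D3(BJ)/def2-SVP in the gas phase wherever nothing else is named, with each barrier counted from the separated molecules. For the barrier itself, the calculation finds that going from the hydrogen member to the cyanomethyl member lowers the barrier in electronic energy above the separated molecules at ωB97M-V/def2-TZVP//B3LYP-D3(BJ)/def2-SVP in the gas phase by 3.6 kcal/mol, from 2.9 kcal/mol to -0.7 kcal/mol.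

Now the transition states. The bond to ask about next is C2-N4, formed at the atom that bears the group. Then comes S3-C9, formed at the other end of the chain. For the progress of these bonds, the bond orders are of Wiberg's kind, in the IAO basis, at B3LYP-D3(BJ)/def2-SVP. How long is each forming bond in the two members, how much of the change in bond order have they made, and how evenly do they change? In the optimised structures, the two members are about the same in the C2-N4 distance, the S3-C9 distance, the mean share of their change in bond order that the two forming bonds have made and the synchronicity, all at the transition state. As for the position on the path, the transition state is early in both members.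

At the end of the step, with the ring closed, the reaction energy in electronic energy between the separate, relaxed molecules of the two sides at ωB97M-V/def2-TZVP//B3LYP-D3(BJ)/def2-SVP in the gas phase for the cyanomethyl member, -52.8 kcal/mol, is lower than that for the hydrogen member, -48.4 kcal/mol.

One comparison returns to the barrier: the barrier in electronic energy above the separated molecules at B3LYP-D3(BJ)/def2-SVP in the gas phase for the cyanomethyl member, -5.1 kcal/mol, is lower than that for the hydrogen member, -1.1 kcal/mol.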